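At the reactant end of the path, before any bond has started to change, the reaction as drawn is `C[Si:5](C)(C)[N:8](c1cc(F)cc(F)c1)[CH:1]=[O:3]>>C[Si:5](C)(C)[O:3]/[CH:1]=[N:8]/c1cc(F)cc(F)c1`. The step drawn here, read from left to right, is a 1,3-shift of a silyl group from nitrogen to oxygen.

I read the left side atom by atom, the way I read any starting material. The starting molecule is a formamide whose nitrogen carries no hydrogen. N8 holds three groups: the silicon Si5, the formyl carbon C1 and an aryl ring. Si5 carries three methyl groups, which makes it a trimethylsilyl group, and its fourth bond goes to N8. C1 carries one hydrogen, a double bond to O3 and a single bond to N8. O3 is a carbonyl oxygen, bonded to C1 alone. The aryl ring is a phenyl ring with two fluorines, both meta to the ring carbon that is bonded to N8. Neither fluorine stands on a reacting atom.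

The right side holds the same atoms, joined differently. Si5 keeps its three methyl groups and is now bonded to O3. O3 now has two neighbours, Si5 and C1. C1 still has its hydrogen and is now joined to N8 by a double bond. N8 has two neighbours on this side, C1 and the aryl ring. One molecule goes in and one molecule comes out, and no atom enters or leaves.

Four bonds change in this step. Si5-O3 forms. Si5-N8 breaks. N8-C1 rises to a double bond. C1-O3 drops to a single bond. The methyl groups, the hydrogen on C1, the aryl ring and its fluorines appear unchanged on both sides.

The chain of N8, C1 and O3 stays linked in that order from one end of the step to the other. The silicon changes ends of that chain: it starts on the nitrogen, and it finishes on the oxygen. The hydrogen on C1 is the one group on the middle atom of the chain, the aryl ring stays on the nitrogen end, and the oxygen end has no group of its own at the start.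

How far have Si5-O3 and Si5-N8 come when the path reaches its saddle point?

Counted from the minimum at the reactant end of the path, the energies are electronic, at B3LYP-D3(BJ)/def2-SVP in the gas phase; how far a bond has come is measured by the share made of its change in Wiberg bond order from end to end of the path. This step's barrier is 19.8 kcal/mol and its reaction energy +1.5 kcal/mol. The saddle point in numbers: Si5-O3 2.05 Å (bond order 0.37) and Si5-N8 2.09 Å (bond order 0.43). There the two forming and breaking bonds have come 48% of their way on the mean; in its class, 46 steps computed alike, the median is 51% and eight of ten lie between 48% and 55%: this step lies at the lower edge of that span, within a point of its end. Halved at the median of their reaction energies, +9.2 kcal/mol, these steps show a median of 49% at the saddle points of the less uphill half and of 53% in the other half: in this class the bonds have come less far at the saddle points of the less uphill steps; this step is of the less uphill half. Beside two other classes computed alike, from the most downhill on, each with its median reaction energy and the median of how far the bonds have come at its saddle points: 46 steps of the kind a 1,3-dipolar cycloaddition of a nitrile ylide to an alkyne: -91.5 kcal/mol, 16%; 53 steps of the kind a [2+2] cycloaddition of a ketene with an alkene to a cyclobutanone: -28.4 kcal/mol, 41%; this step's own class, 46 steps: +9.2 kcal/mol, 51%. On a next step of this step's class allow for 4 points to either side of the class's median: eight of ten or more of its steps lie within that; less far the less uphill that next step is.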